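`CC/[C:1]([CH3:4])=[CH:8]/[CH:2]=[O:9]>>CC[C:1](=[CH2:4])/[CH:8]=[CH:2]\[OH:9]`

`COC(=O)c1ccc(/[C:1]([CH3:4])=[CH:8]/[CH:2]=[O:9])cc1>>COC(=O)c1ccc([C:1](=[CH2:4])/[CH:8]=[CH:2]\[OH:9])cc1`

The two reactions shown share their class: either one, taken from left to right as drawn, is a [1,5] sigmatropic shift of hydrogen from a methyl group, cis to the carbonyl group, to the oxygen of an enone or enal, giving a dienol.

One change between the two structures: the group on C1 is an ethyl group in the ethyl member and a 4-(methoxycarbonyl)phenyl group in the 4-(methoxycarbonyl)phenyl member. The rest of the drawing goes for both members. Left-hand side: an enal. C2 is the aldehyde carbon, double-bonded to O9 and single-bonded to C8; C8 is double-bonded to C1; C1 carries the methyl carbon C4, and C4 carries H4, one of its three hydrogens. Right-hand side: a dienol, with the former H4 on O9 as the hydroxyl hydrogen and C4 as a terminal methylene carbon. New on the right: the H4-O9 bond. Gone from the left: the H4-C4 bond. C4-C1 rises to a double bond, and so does C8-C2. C1-C8 drops to a single bond, and so does C2-O9. Note on position: the changed group sits directly on C1 on both sides, so it is on an atom whose bonds change, and C4 and C8 are its neighbours through C1. In the 4-(methoxycarbonyl)phenyl member the ring is what touches C1; the ester group stands further off, on the ring carbon opposite the one bonded to C1.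

The same structures, optimised at B3LYP-D3(BJ)/def2-SVP, are used for both kinds of energy, and the harmonic frequencies come from that level; right-hand side less left-hand side, taken between the reactant and the product, each at its lowest located minimum: that is either member's reaction energy; two reaction energies within 1.0 kcal/mol of each other are too close to call; otherwise the more negative one is named as the lower; the level B3LYP-D3(BJ)/def2-SVP and the gas phase are common to the four reaction energies; the conditions behind a free energy are an ideal gas at 1 atm for each molecule, and 298.15 K.

For the reaction energy in electronic energy the calculation returns 10.7 kcal/mol for the ethyl member and 8.9 kcal/mol for the 4-(methoxycarbonyl)phenyl member; the two differ by 1.8 kcal/mol, with the 4-(methoxycarbonyl)phenyl member the lower.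

The ethyl member has a reaction energy of 11.7 kcal/mol in free energy, the 4-(methoxycarbonyl)phenyl member one of 10.0 kcal/mol; the difference comes to 1.7 kcal/mol, and the lower value belongs to the 4-(methoxycarbonyl)phenyl member.

The difference, the 4-(methoxycarbonyl)phenyl member's reaction energy less the ethyl member's, is what a formal exchange would cost or give: the 4-(methoxycarbonyl)phenyl member's reaction forwards together with the ethyl member's backwards.

The shifts from electronic energy to free energy are +1.0 kcal/mol (the ethyl member) and +1.1 kcal/mol (the 4-(methoxycarbonyl)phenyl member): the difference goes from -1.8 kcal/mol to -1.7 kcal/mol, a change of 0.1 kcal/mol.

The count for this class covers 148 pairs built from 120 reactions: the median sizes are 1.3 kcal/mol for the shift of a reaction energy and 0.3 kcal/mol for the change of a difference; in eight pairs out of ten the change stays at 0.5 kcal/mol or less; ranking is possible in electronic energy for 89 pairs: in free energy the ranking comes out the same in 77, opposite in none, too close to call in 12; this pair is one of the pairs counted for the class.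

If a pair is a new one of this class, take the difference as it stands in electronic energy and use that value in free energy: eight pairs out of ten stay within 0.5 kcal/mol; of the 89 ranked pairs the ranking survives in 77; a difference changes by 0.3 kcal/mol in the median, a reaction energy on its own shifts by 1.3 kcal/mol: at least twice as much; the accuracy of the harmonic treatment is not what these counts test.

Held against that rule, this pair's difference changes by 0.1 kcal/mol, within the rule's 0.5 kcal/mol; the 4-(methoxycarbonyl)phenyl member stays the lower member, in electronic energy and in free energy.

How often such an estimate holds was counted on some computed cases of the class; for further cases it may hold less often.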